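How high is the barrier of the step `CN1C[C:1](=O)[CH:3]1O.C[NH:2]C>>CN(C[C:1](=O)[N:2](C)C)[CH2:3]O`, and what does its transition state look like?

The forecaster could see the structures and the list of bonds that change; it saw no computed number. Partner A is `C[NH:2]C`, which bears N2 and H2, and partner B is `CN1C[C:1](=O)[CH:3]1O`, which bears C1 and C3. Partner B is a four-membered ring made of C1, C3, the ring nitrogen and a methylene carbon. C1 carries the ketone oxygen, and C3 carries the hydroxyl group. N2-C1 and C3-H2 form, while N2-H2 and C3-C1 break. In the drawn product the ring is open, C1 is an amide carbon bearing N2, and C3 is a hydroxymethyl carbon on the former ring nitrogen. The reacting atoms N2, H2, C3 and C1 form a ring of four atoms at the transition state.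

The forecaster reasoned that this ring of four atoms would give poor overlap for the hydrogen transfer. It thought that carbon would be a reluctant acceptor of that hydrogen, and it judged the breaking of a carbon-carbon bond to be costly. The forecaster argued that the opening of the four-membered ring and the formation of a stabilized amide carbonyl would count against these costs. The forecaster inferred a single figure for the barrier from this balance. The forecaster reasoned that the carbon-carbon bond would have to be substantially broken and the hydrogen largely transferred before the amide would give any stabilization, so the transition state should be late. The forecaster inferred that the bond from N2 to C1 would already be short and that the bond from N2 to H2 would be clearly stretched.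

The first matter is the height of the barrier. The level is M06-2X/def2-TZVP//B3LYP-D3(BJ)/def2-SVP in the gas phase and the energies are given in electronic energy, unless something else is named; a barrier is counted from the complex of the two partners. The first figure on the climb is a barrier in electronic energy above the separated molecules at B3LYP-D3(BJ)/def2-SVP in the gas phase that comes to 34.2 kcal/mol. The figure that answers the question is a barrier in electronic energy above the complex of the two partners at M06-2X/def2-TZVP//B3LYP-D3(BJ)/def2-SVP in the gas phase that comes to 40.4 kcal/mol. The blind forecast of 39.0 kcal/mol for the barrier in electronic energy above the complex of the two partners at M06-2X/def2-TZVP//B3LYP-D3(BJ)/def2-SVP in the gas phase lies 1.4 kcal/mol under the calculated value and counts as a hit. The step as a whole comes out with a -43.1 kcal/mol reaction energy in electronic energy between the minima at the two ends of the path at M06-2X/def2-TZVP//B3LYP-D3(BJ)/def2-SVP in the gas phase.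

How is the cost of reaching the saddle point shared between the partners? The electronic distortion energy of partner A at B3LYP-D3(BJ)/def2-SVP in the gas phase, 8.7 kcal/mol, is smaller than that of partner B, 61.5 kcal/mol. The other side of the ledger is an electronic interaction energy of -36.1 kcal/mol between the two distorted partners at the transition state at B3LYP-D3(BJ)/def2-SVP in the gas phase.

The geometry of the ring of four atoms comes next, beginning with the new bond to nitrogen. The optimised structure has N2-C1 measuring 1.59 Å at the transition state. The forecast of 1.72 Å for N2-C1 is 0.13 Å longer than the calculated value and counts as a hit. The same bond ends with N2-C1 measuring 1.36 Å at the product end of the path. The bond to be broken on that nitrogen starts the path with N2-H2 measuring 1.02 Å at the reactant end of the path and stands at the saddle point with N2-H2 measuring 1.13 Å at the transition state. The forecast of 1.35 Å for N2-H2 is 0.22 Å longer than the calculated value. The two other bonds of the ring appear in the computed saddle point with C3-H2 measuring 1.70 Å and C3-C1 measuring 2.28 Å.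

What remains is the look of the transition state, and that needs electrons as well as distances. Here by bond order is meant the Wiberg bond order in the IAO basis, by charge the IAO charge, at B3LYP-D3(BJ)/def2-SVP. Between the two molecules, partner A has given up 0.44 e of charge at the transition state, and partner B has taken up 0.44 e of charge at the transition state. On the atoms, N2 carries -0.36 e on N2 at the reactant end of the path and then -0.15 e on N2 at the transition state. C3 carries 0.14 e on C3 at the reactant end of the path and then -0.17 e on C3 at the transition state.

The bonds can now be taken one at a time. For the two bonds between the heavy atoms, N2-C1 has made 58% of its change in bond order, and C3-C1 has made 71% of its change in bond order. For the two bonds to the moving hydrogen, N2-H2 has made 35% of its change in bond order, and C3-H2 has made 23% of its change in bond order. Along the path the bonds change in one stage. The four forming and breaking bonds have made 47% of their change in bond order on average at the transition state, with a synchronicity of 0.74 at the transition state. The blind forecast that the transition state would be late does not hold: the transition state is central.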